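`COC(=O)[C:1]1=[C:8](C=O)[CH2:5][N:4]=[N:7][CH2:3]1`

The question is how high the barrier of the step below stands, and how far that number depends on what is quoted. The drawn ring carries the ester group on C1 and the formyl group on C8, the two ends of its carbon-carbon double bond. The methylene carbons C3 and C5 each stand between that double bond and one atom of the nitrogen-nitrogen double bond, C3 on N7 and C5 on N4. As drawn, the step is `COC(=O)[C:1]1=[C:8](C=O)[CH2:5][N:4]=[N:7][CH2:3]1>>COC(=O)[C:1]([C:8](C=O)=[CH2:5])=[CH2:3].[N:4]#[N:7]`.

The step drawn here, read from left to right, is a retro-Diels-Alder loss of dinitrogen from a 3,6-dihydropyridazine to a diene. C5-N4 and C3-N7 break. C5-C8 and C1-C3 rise to double bonds, C8-C1 drops to a single bond, and N7-N4 rises to a triple bond.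

How high does the saddle point stand above the reactant? Does that height stay put from one kind of energy to the next? Does it stay put from one level of theory to the next?

Unless something else is named, an energy here is an electronic energy at ωB97M-V/def2-TZVP on geometries from B3LYP-D3(BJ)/def2-SVP in the gas phase, and a barrier is counted from the reactant at its lowest located minimum. On that convention, the step has a barrier in electronic energy above the reactant at its lowest located minimum at ωB97M-V/def2-TZVP//B3LYP-D3(BJ)/def2-SVP in the gas phase that comes to 15.5 kcal/mol.

Zero-point energy comes in next, and the step shows a barrier in electronic energy with zero-point energy above the reactant at its lowest located minimum at ωB97M-V/def2-TZVP//B3LYP-D3(BJ)/def2-SVP in the gas phase that comes to 13.3 kcal/mol. Enthalpy is the next kind, with a barrier in enthalpy above the reactant at its lowest located minimum at ωB97M-V/def2-TZVP//B3LYP-D3(BJ)/def2-SVP in the gas phase that comes to 13.5 kcal/mol. Free energy comes after that, and the calculation places there a barrier in free energy (harmonic, 1 atm) above the reactant at its lowest located minimum at ωB97M-V/def2-TZVP//B3LYP-D3(BJ)/def2-SVP in the gas phase that comes to 13.3 kcal/mol. The treatment of the low modes is the next thing to vary, which leaves a barrier in free energy (low modes after Grimme, 1 atm) above the reactant at its lowest located minimum at ωB97M-V/def2-TZVP//B3LYP-D3(BJ)/def2-SVP in the gas phase that comes to 13.3 kcal/mol. A standard state is the reference concentration or pressure at which each dissolved species is assigned its free energy. A change of that reference brings a barrier in free energy (harmonic, 1 M) above the reactant at its lowest located minimum at ωB97M-V/def2-TZVP//B3LYP-D3(BJ)/def2-SVP in the gas phase that comes to 13.3 kcal/mol, and alongside it a barrier in free energy (low modes after Grimme, 1 M) above the reactant at its lowest located minimum at ωB97M-V/def2-TZVP//B3LYP-D3(BJ)/def2-SVP in the gas phase that comes to 13.3 kcal/mol.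

At the level of the geometries, the corrections appear as shifts. Going from electronic energy to electronic energy with zero-point energy at B3LYP-D3(BJ)/def2-SVP in the gas phase lowers the barrier, counted from the reactant at its lowest located minimum, by 2.2 kcal/mol, and going from electronic energy to enthalpy at B3LYP-D3(BJ)/def2-SVP in the gas phase lowers the barrier, counted from the reactant at its lowest located minimum, by 2.0 kcal/mol. Going from electronic energy to free energy (harmonic, 1 atm) at B3LYP-D3(BJ)/def2-SVP in the gas phase lowers the barrier, counted from the reactant at its lowest located minimum, by 2.2 kcal/mol.

Now the geometries stay fixed and the energy evaluation changes. The barrier in electronic energy above the reactant at its lowest located minimum in the gas phase, always with the saddle point and the minima on both sides as optimised at B3LYP-D3(BJ)/def2-SVP, comes to 14.2 kcal/mol at B3LYP-D3(BJ)/def2-SVP, 19.5 kcal/mol at ωB97X-D/def2-SVP, 16.4 kcal/mol at ωB97X-D/def2-TZVP and 15.5 kcal/mol at ωB97M-V/def2-TZVP. Each of the next two shifts takes the level of the geometries as its reference. Set against B3LYP-D3(BJ)/def2-SVP, ωB97X-D/def2-SVP//B3LYP-D3(BJ)/def2-SVP raises the barrier, counted from the reactant at its lowest located minimum, by 5.2 kcal/mol, both in electronic energy in the gas phase. Set against B3LYP-D3(BJ)/def2-SVP, ωB97X-D/def2-TZVP//B3LYP-D3(BJ)/def2-SVP raises the barrier, counted from the reactant at its lowest located minimum, by 2.2 kcal/mol, both in electronic energy in the gas phase.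

Where does the step lead? The path ends with a -41.3 kcal/mol reaction energy in electronic energy between the minima at the two ends of the path at ωB97M-V/def2-TZVP//B3LYP-D3(BJ)/def2-SVP in the gas phase. The calculation also finds a -35.8 kcal/mol reaction energy in electronic energy between the minima at the two ends of the path at B3LYP-D3(BJ)/def2-SVP in the gas phase.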